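`CO[B:2](OC)[C@@H:5]1[CH:6]=[CH:9][CH:8]=[C:1]1C`

I begin with the drawing. B2 carries two methoxy groups. It sits on C5, a ring carbon that also holds one hydrogen. Next to C5 stands C1, and C1 carries a methyl group. C1 is joined to C8 by a double bond, and C6 is joined to C9 by a double bond. The ring has five carbons on both sides. Here is the step: `CO[B:2](OC)[C@@H:5]1[CH:6]=[CH:9][CH:8]=[C:1]1C>>CO[B:2](OC)[C@:1]1(C)[CH:5]=[CH:6][CH:9]=[CH:8]1`.

As drawn, from left to right, this step is a [1,5]-sigmatropic shift of a boryl group around a cyclopentadiene ring.

I read the changes off the drawing. B2-C1 forms. B2-C5 breaks. C5-C6 rises to a double bond, and C8-C9 rises to a double bond. C1-C8 drops to a single bond, and C9-C6 drops to a single bond. In the drawn product C1 carries boron and the methyl group.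

What should happen? From the structures one would expect boron to bridge C1 and C5 in a single transition state, bonded partly to both. The forecaster reasoned that the empty p orbital on boron would overlap with the ring's pi system. It argued that the methoxy groups would donate into that orbital and raise the barrier. It reasoned that a quaternary C1 would raise the transition state somewhat. The forecaster reasoned that both partial bonds would share one orbital interaction, so it expected them to change together. The forecaster judged that a bridged transition state would be balanced and therefore central. It expected one continuous stage along the path.

Now the calculation. I fix the terms: the level is B3LYP-D3(BJ)/def2-SVP in the gas phase, the energies are given in electronic energy and a barrier is counted from the minimum at the reactant end of the path, unless something else is named. The bond orders are of Wiberg's kind, in the IAO basis.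

I go straight to B2-C1 and B2-C5: at 50% of the stretch of the path in which the bonds change, the electronic energy at B3LYP-D3(BJ)/def2-SVP in the gas phase is 18.5 kcal/mol above the minimum at the reactant end of the path, with B2-C1 at 1.84 Å (bond order 0.46), B2-C5 at 1.81 Å (0.51).

Where does the transition state lie? The transition state comes at 51% of the stretch of the path in which the bonds change. The blind forecast that the transition state would be central holds: early or late is judged here by the bond orders: on average the two forming and breaking bonds have come 50% of their way at the transition state (early under 40%, late over 60%), which makes it central; the place on the way, in per cent of the stretch, is a second measure.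

Do the two bonds to boron change together or one after the other? B2-C1 has made half of its change by 50% of the stretch of the path in which the bonds change. B2-C5 has made half of its change by 52% of that stretch. The blind forecast that the two bonds would change together along the path is left without a verdict here.

As for the shape of the path, the forecast that the path would run in one stage holds: along the path the bonds change in one stage.

I return to B2-C1 and B2-C5: at 74% of the stretch of the path in which the bonds change, the electronic energy at B3LYP-D3(BJ)/def2-SVP in the gas phase is 12.2 kcal/mol above the minimum at the reactant end of the path, with B2-C1 at 1.65 Å (bond order 0.77), B2-C5 at 2.13 Å (0.17).

From the point at 74% of that stretch the energy has 6.0 kcal/mol yet to fall to the minimum at the product end of the path. Computed, the step has a reaction energy of 6.2 kcal/mol between the minima at the two ends of the path, in electronic energy at B3LYP-D3(BJ)/def2-SVP in the gas phase.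

How high is the climb? The calculation finds a barrier of 18.7 kcal/mol above the minimum at the reactant end of the path, in electronic energy at ωB97M-V/def2-TZVP//B3LYP-D3(BJ)/def2-SVP in the gas phase. Beside it I set a barrier of 18.5 kcal/mol above the minimum at the reactant end of the path, in electronic energy at B3LYP-D3(BJ)/def2-SVP in the gas phase. The blind forecast of 17.0 kcal/mol for the barrier in electronic energy above the minimum at the reactant end of the path at B3LYP-D3(BJ)/def2-SVP in the gas phase came out 1.5 kcal/mol too low, which counts as a hit.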